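The forecaster saw the drawn structures, the list of bonds that change, and the level and medium of the calculation. It saw no energy, no distance and no bond order. The acid is `C=C=C=C(N)C(=O)O`, with labels `C=[C:5]=[C:3]=[C:4](N)[C:1](=O)[OH:2]`. It gives `O=C=O` and `C=CC#CN`.

What must happen can be read off the drawing. H2 sits on O2 of the carboxyl group. C1 of that group is joined to C4, which also bears the amino group. C4, C3 and C5 are consecutive carbons of the cumulated chain, and a methylene end lies beyond C5. In the step C5-H2 forms, O2-H2 breaks and C1-C4 breaks. The reacting atoms O2, H2, C5, C3, C4 and C1 make up a ring of six at the transition state.

How high did the forecaster think the climb would be? The forecaster reasoned that the cumulated double bonds are high in energy and that the conjugated product is relaxed. It expected the transition state to borrow from the energy released. The forecaster thought that the amino group would donate toward the developing triple bond as C1-C4 lengthens. It reasoned that the carbonyl oxygen on C1 would pull electron density and cut the cost further. Against this, the forecaster argued that H2 must travel to a nonpolar carbon, which should keep the barrier above that of a simple proton transfer.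

What did it picture at the saddle point? The forecaster expected the bond breaking to be about midway. It guessed that C1-C4 would be stretched clearly beyond its single-bond value. The forecaster pictured O2-H2 as lengthened but still unbroken. It judged that the transition state should be central.

Now the calculated geometry, starting with the hydrogen that moves. In the optimised acid there is an O2-H2 distance of 0.97 Å at the reactant end of the path. The saddle point has an O2-H2 distance of 1.48 Å at the transition state. The forecast of 1.25 Å for O2-H2 came out 0.23 Å too short. On the other side of the hydrogen the same structure has a C5-H2 distance of 1.25 Å, to be set beside a C5-H2 distance of 1.10 Å at the product end of the path.

The next question is the bond that releases carbon dioxide. The path starts from a C1-C4 distance of 1.52 Å at the reactant end of the path, and it passes through a C1-C4 distance of 1.77 Å at the transition state. On this carbon-carbon distance, the forecast of 2.05 Å for C1-C4 came out 0.28 Å too long.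

How far has each bond come in terms of bond order? A word on the measures is needed: bond orders are Wiberg bond orders in the IAO basis and charges are IAO charges. The two bonds to hydrogen are taken up as a pair: O2-H2 has made 68% of its change in bond order at the transition state, and C5-H2 has made 55% of its change in bond order. For the bond to the carboxyl carbon, C1-C4 has made 38% of its change in bond order. Side by side, the bond order of C1-C4 at the transition state, 0.59, is larger than that of O2-H2, 0.26. As for the course of the hydrogen transfer, along the path O2-H2 and C5-H2 change together, and the path has a single stage.

Where does that place the saddle point? On average the three forming and breaking bonds stand at 54% of their change in bond order at the transition state. The blind forecast that the transition state would be central holds: the saddle point is central.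

Do the charges on the moving hydrogen and on the carbon that receives it change? The hydrogen carries 0.37 e on H2 at the reactant end of the path and 0.28 e on H2 at the transition state. The receiving carbon has 0.02 e on C5 at the reactant end of the path and -0.12 e on C5 at the transition state.

There remain the energies, and a convention comes with them: unless something else is named, an energy here is an electronic energy at B3LYP-D3(BJ)/def2-SVP in the gas phase, and a barrier is counted from the minimum at the reactant end of the path. From end to end the calculation finds a -6.5 kcal/mol reaction energy in electronic energy between the minima at the two ends of the path at B3LYP-D3(BJ)/def2-SVP in the gas phase. Two other functionals were applied to the same structures. One yields a barrier of 41.3 kcal/mol in electronic energy above the minimum at the reactant end of the path at M06-2X/def2-TZVP//B3LYP-D3(BJ)/def2-SVP in the gas phase. The other yields a barrier of 39.6 kcal/mol in electronic energy above the minimum at the reactant end of the path at ωB97M-V/def2-TZVP//B3LYP-D3(BJ)/def2-SVP in the gas phase. At the level of the geometries the climb comes out as a barrier of 36.2 kcal/mol in electronic energy above the minimum at the reactant end of the path at B3LYP-D3(BJ)/def2-SVP in the gas phase. The blind forecast of 30.0 kcal/mol for the barrier in electronic energy above the minimum at the reactant end of the path at B3LYP-D3(BJ)/def2-SVP in the gas phase came out 6.2 kcal/mol too low.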